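Let us stand at the board and take this slowly. What the forecaster could see was the structures and the bonds that change; it could see no energy, no distance and no charge. We start from the same drawing: `CC[B:5](CC)[CH2:6]/[CH:2]=[CH:8]/C(F)(F)F>>CC[B:5](CC)[C@@H:8](C(F)(F)F)[CH:2]=[CH2:6]`. The step drawn here, read from left to right, is a 1,3-borotropic shift of an allylboron compound.

Let us read the drawing atom by atom. On the left, B5 carries two ethyl groups and is bonded to C6, the methylene end of a three-carbon chain. C2-C8 is the double bond, and C8 bears the trifluoromethyl group. On the right, B5 is bonded to C8, and the trifluoromethyl group still stands on C8. The two ethyl groups stay on boron throughout, and C6 is now the terminal carbon of a vinyl group. So B5-C8 forms and B5-C6 breaks, while C2-C8 drops to a single bond and C6-C2 rises to a double bond.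

From here the forecaster built its case on the two carbons that boron leaves and reaches. The forecaster reasoned that boron on the primary carbon C6 was the comfortable arrangement. It judged the secondary carbon C8 a poorer home. It thought the trifluoromethyl group would lower the electron density at C8 and make that carbon a poorer partner for the electron-deficient boron. The forecaster concluded that the product would be less stable than the reactant, and that the step would be uphill. It reasoned that an uphill step would push the transition state toward the product side. The forming B5-C8 bond should already be short at that point, and the breaking B5-C6 bond should be stretched further. The forecaster argued that the barrier should be raised as well. It pictured a late transition state, and it guessed a value for the barrier and for each of the two distances.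

Now we leave the drawing and turn to the calculation, taking the geometry of the crossing point before any energy. The bond that breaks starts from a B5-C6 distance of 1.59 Å at the reactant end of the path, and the optimised saddle point has a B5-C6 distance of 1.77 Å at the transition state. The forecast of 2.20 Å for B5-C6 turned out 0.43 Å too long. On the other side of the boron, the same structure has a B5-C8 distance of 1.91 Å. The forecast of 2.10 Å for B5-C8 turned out 0.19 Å too long. The path then carries this bond on to a B5-C8 distance of 1.60 Å at the product end of the path.

What moves as the system crosses the saddle? In the calculation we find a single imaginary frequency of 212i cm-1, and of the stretching of the two forming and breaking bonds in the imaginary mode, B5-C8 makes up 72%.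

Distances alone leave us short of a measure for the electrons, so we bring in a second one: by bond order is meant the Wiberg bond order in the IAO basis, by charge the IAO charge, at B3LYP-D3(BJ)/def2-SVP. Boron starts with a charge of 0.36 e on B5 at the reactant end of the path, and at the crossing point we read a charge of 0.19 e on B5 at the transition state. The carbon it leaves starts with a charge of -0.38 e on C6 at the reactant end of the path, and the crossing point has a charge of -0.32 e on C6 at the transition state.

Now the bonds themselves. Around boron the saddle point carries B5-C8 with a bond order of 0.50 and B5-C6 with a bond order of 0.64. Along the three-carbon chain we have C6-C2 with a bond order of 1.24 and C2-C8 with a bond order of 1.31. How far has each boron-carbon bond come? B5-C8 stands at 54% of its change in bond order, and B5-C6 stands at 36% of its change in bond order. B5-C8 is further along than B5-C6 at the transition state. The two forming and breaking bonds have made 45% of their change in bond order on average at the transition state. The blind forecast that the transition state would be late does not hold: this is a central transition state.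

That leaves the energies, and we need to fix our terms for them: the level is ωB97M-V/def2-TZVP//B3LYP-D3(BJ)/def2-SVP in the gas phase, the energies are given in electronic energy with zero-point energy and a barrier is counted from the minimum at the reactant end of the path, unless something else is named. For the step as a whole the calculation has a -0.1 kcal/mol reaction energy between the minima at the two ends of the path, in electronic energy with zero-point energy at ωB97M-V/def2-TZVP//B3LYP-D3(BJ)/def2-SVP in the gas phase. Does the medium touch the climb? At B3LYP-D3(BJ)/def2-SVP, in electronic energy, the SMD (solvation model based on density) continuum model of acetonitrile in place of the gas phase moves the barrier, counted from the reactant at its lowest located minimum, by 0.3 kcal/mol: the two values count as about the same. At B3LYP-D3(BJ)/def2-SVP, in electronic energy, the SMD (solvation model based on density) continuum model of toluene in place of the gas phase moves the barrier, counted from the reactant at its lowest located minimum, by 0.4 kcal/mol: the two values count as about the same. Now the climb itself, method by method. The barrier in electronic energy with zero-point energy above the minimum at the reactant end of the path in the gas phase, always with the saddle point and the minima on both sides as optimised at B3LYP-D3(BJ)/def2-SVP, comes to 13.5 kcal/mol at B3LYP-D3(BJ)/def2-SVP, 17.0 kcal/mol at B3LYP-D3(BJ)/def2-TZVP, 11.0 kcal/mol at ωB97X-D/def2-SVP, 13.6 kcal/mol at ωB97X-D/def2-TZVP and 12.2 kcal/mol at ωB97M-V/def2-TZVP. The blind forecast of 21.0 kcal/mol for the barrier in electronic energy with zero-point energy above the minimum at the reactant end of the path at ωB97M-V/def2-TZVP//B3LYP-D3(BJ)/def2-SVP in the gas phase turned out 8.8 kcal/mol too high.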